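`Fc1c(F)c(F)c([N:9]=[N+:5]=[N-:1])c(F)c1F.C[C:3]([N+](=O)[O-])=[CH2:6]`

Five reacting atoms make up the ring at the saddle point: N9, N5, N1, C6 and C3. Let us take them from the drawn molecules. In `[N-:1]=[N+:5]=[N:9]c1c(F)c(F)c(F)c(F)c1F`, N9 carries the pentafluorophenyl ring, N5 is the central nitrogen and N1 is the terminal one. In `[CH2:6]=[C:3](C)[N+](=O)[O-]`, C3 carries the methyl and nitro groups, and C6 is the methylene end. Two bonds form, N9-C3 and N1-C6. N9-N5 drops to a single bond, and so does C3-C6, which leads us to `C[C@]1([N+](=O)[O-])CN=NN1c1c(F)c(F)c(F)c(F)c1F`.

We optimise the saddle point and the minima on both sides at B3LYP-D3(BJ)/def2-SVP, and each further level is a single point on those structures. How high is the barrier at the level of the structures themselves, and what is the reaction energy? Unless something else is named, an energy here is an electronic energy at B3LYP-D3(BJ)/def2-SVP in the gas phase, and a barrier is counted from the separated molecules. The calculation gives a barrier of 8.3 kcal/mol in electronic energy above the separated molecules at B3LYP-D3(BJ)/def2-SVP in the gas phase. Beside it on the board we write a reaction energy in electronic energy between the separate, relaxed molecules of the two sides at B3LYP-D3(BJ)/def2-SVP in the gas phase that comes to -27.4 kcal/mol.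

What do the other levels give for these same structures? We start with a B3LYP level, which has a barrier of 16.7 kcal/mol in electronic energy above the separated molecules at B3LYP/6-31G(d)//B3LYP-D3(BJ)/def2-SVP in the gas phase. Its partner on the board is a reaction energy in electronic energy between the separate, relaxed molecules of the two sides at B3LYP/6-31G(d)//B3LYP-D3(BJ)/def2-SVP in the gas phase that comes to -19.5 kcal/mol. Then the shift: in electronic energy in the gas phase, the change from B3LYP-D3(BJ)/def2-SVP to B3LYP/6-31G(d)//B3LYP-D3(BJ)/def2-SVP raises the barrier, counted from the separated molecules, by 8.4 kcal/mol.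

Our next entry is a barrier of 8.2 kcal/mol in electronic energy above the separated molecules at PBE0-D3(BJ)/def2-SVP//B3LYP-D3(BJ)/def2-SVP in the gas phase. Under it goes a reaction energy in electronic energy between the separate, relaxed molecules of the two sides at PBE0-D3(BJ)/def2-SVP//B3LYP-D3(BJ)/def2-SVP in the gas phase that comes to -34.5 kcal/mol. For the shift, in electronic energy in the gas phase, the change from B3LYP-D3(BJ)/def2-SVP to PBE0-D3(BJ)/def2-SVP//B3LYP-D3(BJ)/def2-SVP moves the barrier, counted from the separated molecules, by 0.1 kcal/mol, which counts as about the same.

Now comes a pair of levels that share M06-2X and differ in basis set. What does each basis set give? The first of the pair brings a barrier of 11.5 kcal/mol in electronic energy above the separated molecules at M06-2X/6-31G(d)//B3LYP-D3(BJ)/def2-SVP in the gas phase. With it we note a reaction energy in electronic energy between the separate, relaxed molecules of the two sides at M06-2X/6-31G(d)//B3LYP-D3(BJ)/def2-SVP in the gas phase that comes to -33.9 kcal/mol. In electronic energy in the gas phase, the change from B3LYP-D3(BJ)/def2-SVP to M06-2X/6-31G(d)//B3LYP-D3(BJ)/def2-SVP raises the barrier, counted from the separated molecules, by 3.2 kcal/mol. The second of the pair brings a barrier of 13.2 kcal/mol in electronic energy above the separated molecules at M06-2X/6-311+G(d,p)//B3LYP-D3(BJ)/def2-SVP in the gas phase. With that one we note a reaction energy in electronic energy between the separate, relaxed molecules of the two sides at M06-2X/6-311+G(d,p)//B3LYP-D3(BJ)/def2-SVP in the gas phase that comes to -31.5 kcal/mol. In electronic energy in the gas phase, the change from B3LYP-D3(BJ)/def2-SVP to M06-2X/6-311+G(d,p)//B3LYP-D3(BJ)/def2-SVP raises the barrier, counted from the separated molecules, by 4.9 kcal/mol.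

One entry remains on our board, and it is a barrier of 15.2 kcal/mol in electronic energy above the separated molecules at ωB97M-V/def2-TZVP//B3LYP-D3(BJ)/def2-SVP in the gas phase. We complete the column with a reaction energy in electronic energy between the separate, relaxed molecules of the two sides at ωB97M-V/def2-TZVP//B3LYP-D3(BJ)/def2-SVP in the gas phase that comes to -31.2 kcal/mol. In electronic energy in the gas phase, the change from B3LYP-D3(BJ)/def2-SVP to ωB97M-V/def2-TZVP//B3LYP-D3(BJ)/def2-SVP raises the barrier, counted from the separated molecules, by 6.9 kcal/mol.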